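In `C[C@:9]1([N+](=O)[O-])[CH:8]=[CH:4][O:2]1>>C/[C:9]([N+](=O)[O-])=[CH:8]/[CH:4]=[O:2]`, O2-C9 breaks, O2-C4 rises to a double bond, C8-C9 rises to a double bond, and C4-C8 drops to a single bond. As drawn, from left to right, this step is a four-electron ring opening of a 2H-oxete. The reactant is a neutral four-membered ring of O2, C9, C8 and C4, and its one ring double bond joins C8 and C4. O2 carries two single bonds, one to C4 and one to C9, and nothing outside the ring. C8 and C4 each carry one hydrogen. C9 is the saturated ring carbon: it holds O2, C8, a methyl group and a nitro group, four different substituents, and the drawing gives it a defined configuration. The bond that breaks therefore lies at the ring atom bearing both groups. The nitro group is drawn with a positively charged nitrogen and a negatively charged oxygen, and these are the only formal charges in the molecule. The methyl and nitro groups stay on C9 across the step, and none of their own bonds changes. Every pair of atoms bonded in the product is already bonded in the reactant, so the step joins no new pair. The product, `C/[C:9](=[CH:8]/[CH:4]=[O:2])[N+](=O)[O-]`, is an open chain in which no ring remains. New in it are the aldehyde at C4, which keeps its hydrogen and now has a carbonyl oxygen in O2, and the carbon-carbon double bond at C9, which is no longer a stereocentre. Electronic energies in the gas phase, barriers from the reactant at its lowest located minimum; both levels on geometries from B3LYP-D3(BJ)/def2-SVP. This step's barrier reads 32.4 kcal/mol at M06-2X/def2-TZVP and 29.8 kcal/mol at ωB97M-V/def2-TZVP, a move by -2.6 kcal/mol. Eight of ten of the 206 steps of its class computed alike show a move between -3.1 kcal/mol and -2.3 kcal/mol, with a median of -2.7 kcal/mol: this step lies inside that span. A next step of this class computed alike: its barrier at M06-2X/def2-TZVP plus the class's median, give or take 0.4 kcal/mol, is what to expect at ωB97M-V/def2-TZVP: it held in eight of ten or more of these steps. On this step itself 32.4 kcal/mol with the median added gives 29.7 kcal/mol, 0.1 kcal/mol from the 29.8 kcal/mol at ωB97M-V/def2-TZVP: within that allowance; with nothing added the two barriers lie 2.6 kcal/mol apart; this step is itself among the 206 steps counted.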